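The cyanomethyl member: `[CH:1]#[N+:4][CH2-:5].N#CC[CH:8]=[CH2:6]>>N#CC[C@H:8]1[CH:1]=[N:4][CH2:5][CH2:6]1`. The cyclobutyl member: `[CH:1]#[N+:4][CH2-:5].C1CC([CH:8]=[CH2:6])C1>>C1CC([C@H:8]2[CH:1]=[N:4][CH2:5][CH2:6]2)C1`. Read from left to right, both reactions drawn here are of one class: each is a 1,3-dipolar cycloaddition of a nitrile ylide to an alkene.

Both members start from the same nitrile ylide, in which the terminal carbon C1 is joined to the central nitrogen N4, and N4 to the methylene carbon C5. Each alkene partner has a double bond between C8 and the terminal methylene carbon C6. Two bonds form in both reactions, C1-C8 and C5-C6, and none breaks outright. The C8-C6 double bond drops to a single bond, and the carbon-nitrogen triple bond of the ylide appears as a double bond in the product. The one group that differs stands directly on C8, an atom that gains a bond: a cyanomethyl group in the cyanomethyl member, a cyclobutyl ring in the cyclobutyl member. Each product contains a five-membered ring with one nitrogen and one carbon-nitrogen double bond. That ring runs through C1, N4, C5, C6 and C8, and the differing group remains on C8.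

The two barriers have the same kind of zero: the separated molecules; the numbers compared are electronic energies at B3LYP-D3(BJ)/def2-SVP; a gap is called only where it is larger than 1.0 kcal/mol; one set of geometries, from the gas phase, serves both media. In the gas phase one finds a barrier of 2.4 kcal/mol for the cyanomethyl member and of 4.5 kcal/mol for the cyclobutyl member; the cyanomethyl member's is the lower by 2.1 kcal/mol. For the cyanomethyl member the barrier in a conductor-like polarizable continuum model of acetonitrile is 5.4 kcal/mol, for the cyclobutyl member it is 6.8 kcal/mol; the cyanomethyl member's is the lower by 1.4 kcal/mol. With the change of medium the cyanomethyl member's barrier moves by +3.0 kcal/mol and the cyclobutyl member's by +2.3 kcal/mol; taken as the cyclobutyl member's barrier less the cyanomethyl member's, the gap is +2.1 kcal/mol in the gas phase and +1.4 kcal/mol in the conductor-like model of acetonitrile, a move of 0.7 kcal/mol. Taking the counted pairs of the class together, 84 pairs of 96 reactions, a single barrier moves by a median of 1.9 kcal/mol, the gap of a pair by a median of 0.5 kcal/mol, signs left aside; eight of ten gaps stay within 1.0 kcal/mol; taken over the 57 pairs whose gap is called in the gas phase: the same order in the conductor-like model of acetonitrile in 51, the other order in none, too close to call in 6; this pair is one of those counted. Turning to a further pair of the class, the gap in the conductor-like model of acetonitrile is usually found within 1.0 kcal/mol of the gap in the gas phase; a barrier by itself moves by 1.9 kcal/mol in the median, at least twice as far as a gap (0.5 kcal/mol); none of these numbers says how accurate the continuum model is. This pair's gap moves by 0.7 kcal/mol, within the allowance of 1.0 kcal/mol; the order of the two holds, with the cyanomethyl member the lower in the gas phase as in the conductor-like model of acetonitrile.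

How often such an estimate holds was counted on some computed cases of the class; for further cases it may hold less often.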